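What could the forecaster see at this step? It could see the structures and which bonds change; it could see no energy, no length and no charge. The reaction as drawn runs `C/[C:7](C1OCCO1)=[S+:5]\[O-:4].C[CH:3]=[CH2:1]>>C[C@:7]1(C2OCCO2)[S:5][O:4][CH2:1][C@H:3]1C`. As drawn, from left to right, this step is a 1,3-dipolar cycloaddition of a sulfine (a thiocarbonyl oxide) to an alkene. Partner A is `C/[C:7](=[S+:5]\[O-:4])C1OCCO1`, which bears O4, S5 and C7, and partner B is `[CH2:1]=[CH:3]C`, which bears C1 and C3.

What can anyone read off these structures? C7 carries a methyl group and a dioxolane ring, and S5 stands between C7 and O4. C3 carries the methyl group of partner B, and C1 is its methylene end. Two bonds form, C7-C3 and O4-C1, so a ring of five atoms closes: C7, S5, O4, C1 and C3. C7-S5 and C3-C1 drop to single bonds. Three things then have to be known: how high the barrier is, how long the new bonds are at the transition state, and where that state sits on the path.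

The forecaster reasoned that the orbitals of the two partners would match only indifferently. It thought that the barrier would come mainly from bringing two molecules together and from the distortion needed to bend partner A and pyramidalize partner B. The forecaster argued that the substituents at C7 and C3 would keep C7-C3 from becoming very short. It reasoned that the negatively charged O4 would be less eager to bond to an unactivated terminal carbon. The forecaster concluded that a moderately exothermic reaction with both bonds stretched yet engaged would have a central transition state.

Now to the calculation. What kind of path joins the two sides? Along the path the bonds change in one stage. The saddle point on it carries a single imaginary frequency of 432i cm-1.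

How long are the two new bonds once the ring has closed? The path ends with C7-C3 measuring 1.55 Å at the product end of the path and O4-C1 measuring 1.42 Å. And at the saddle point? The optimised structure has C7-C3 measuring 2.21 Å at the transition state. The forecast of 2.25 Å for C7-C3 came out 0.04 Å too long, which counts as a hit. The other new bond appears there as O4-C1 measuring 2.17 Å. The forecast of 2.15 Å for O4-C1 came out 0.02 Å too short, which counts as a hit. How do the two share the motion across the saddle point? C7-C3 makes up 54% of the stretching of the two forming bonds in the imaginary mode, while O4-C1 makes up 46% of the stretching of the two forming bonds in the imaginary mode.

Energies come next, and their convention has to be fixed first: barriers are counted from the separated molecules; unless something else is named they are given in free energy (low modes after Grimme, 1 M), in the gas phase, at ωB97M-V/def2-TZVP//B3LYP-D3(BJ)/def2-SVP. What does the whole step yield? The calculation arrives at a reaction energy in free energy (low modes after Grimme, 1 M) between the separate, relaxed molecules of the two sides at ωB97M-V/def2-TZVP//B3LYP-D3(BJ)/def2-SVP in the gas phase that comes to -17.4 kcal/mol. How high is the pass between the two sides? With the saddle point and the minima on both sides kept as optimised at B3LYP-D3(BJ)/def2-SVP, the barrier in free energy (low modes after Grimme, 1 M) above the separated molecules in the gas phase comes to 26.6 kcal/mol at B3LYP-D3(BJ)/def2-SVP, 37.5 kcal/mol at M06-2X/def2-TZVP, 34.6 kcal/mol at PBE0-D3(BJ)/def2-TZVP, 31.7 kcal/mol at ωB97X-D/def2-SVP and 37.7 kcal/mol at ωB97M-V/def2-TZVP. The blind forecast of 30.0 kcal/mol for the barrier in free energy (low modes after Grimme, 1 M) above the separated molecules at ωB97M-V/def2-TZVP//B3LYP-D3(BJ)/def2-SVP in the gas phase came out 7.7 kcal/mol too low.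

Which pair of frontier orbitals lies closer in energy? The gap from the HOMO of partner B to the LUMO of partner A at B3LYP-D3(BJ)/def2-SVP, 5.0 eV, is smaller than the gap from the HOMO of partner A to the LUMO of partner B at B3LYP-D3(BJ)/def2-SVP, 7.0 eV.

One question remains, and it needs a definition before it can be answered: bond orders are Wiberg bond orders in the IAO basis and charges are IAO charges, at B3LYP-D3(BJ)/def2-SVP. How much charge has passed between the partners at the saddle point? Partner B has given up 0.10 e of charge at the transition state, and partner A has taken up 0.10 e of charge at the transition state. What do the bonds themselves show there? The new ones appear as C7-C3 with a bond order of 0.39 at the transition state and O4-C1 with a bond order of 0.34. Alongside them stand C7-S5 with a bond order of 1.24, C3-C1 with a bond order of 1.51 and S5-O4 with a bond order of 1.14. How far does that place the new bonds between the two ends? C7-C3 stands at 40% of its change in bond order, and O4-C1 stands at 35% of its change in bond order. Counted over both, the two forming bonds have made 38% of their change in bond order on average. The blind forecast that the transition state would be central does not hold: this is an early transition state.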